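The bonds to make and break can be read straight off `CC(C)(c1ccco1)[C:6]#[CH:7].C1CO[BH:4]O1>>CC(C)(c1ccco1)[C:6](=[CH2:7])[B:4]1OCCO1`: C6-B4 and C7-H4 are new, and B4-H4 is gone. The step drawn here, read from left to right, is a hydroboration of an alkyne by a free monomeric borane, boron and hydrogen adding to one side over four centres. The left side holds two molecules. The alkyne `[CH:7]#[C:6]C(C)(C)c1ccco1` ends in a triple bond between C6 and C7. C7 is the end carbon and carries one hydrogen of its own. C6 carries no hydrogen and is joined to a carbon that bears two methyl groups and a furan ring. That ring has five atoms, one of them oxygen, and it is attached through the ring carbon next to its oxygen. The second molecule, `[BH:4]1OCCO1`, is the borane: B4 carries H4 and two oxygens, and a two-carbon bridge ties those oxygens to each other, closing a five-membered ring of boron, two oxygens and two carbons. The right side holds one molecule, `[CH2:7]=[C:6]([B:4]1OCCO1)C(C)(C)c1ccco1`. H4 passes from B4 to C7, and C7 becomes a methylene end with two hydrogens. B4 now has C6 as its partner in the place of H4, beside its two ring oxygens. The boron therefore stands on the inner alkyne carbon, the one joined to the carbon with the two methyl groups. C6-C7, triple on the left, is a double bond on the right.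

The two levels differ in how the energy is computed, not in the structures: the geometries are those of B3LYP-D3(BJ)/def2-SVP; electronic energies in the gas phase are used throughout; a reaction energy is the difference between the separate, relaxed molecules of the two sides. The reaction energy of this step is -52.0 kcal/mol at B3LYP-D3(BJ)/def2-SVP, -48.2 kcal/mol at ωB97M-V/def2-TZVP: the reaction energy shifts by +3.8 kcal/mol. Over 155 counted steps of this class, the median shift is +3.7 kcal/mol and eight of ten fall between +2.9 kcal/mol and +4.3 kcal/mol; this step is among those counted and lies inside that span. For a further step in this class, add 3.7 kcal/mol to its reaction energy at B3LYP-D3(BJ)/def2-SVP to estimate the one at ωB97M-V/def2-TZVP, with a margin of 0.8 kcal/mol, that span's farthest reach from its median; what the margin covers is the shift's spread among the counted steps, not the error of either level. For this step the rule yields -52.0 kcal/mol plus 3.7 kcal/mol, that is -48.3 kcal/mol, against -48.2 kcal/mol at ωB97M-V/def2-TZVP; the difference, 0.1 kcal/mol, is inside the margin; the rule aside, 3.8 kcal/mol separates the value at B3LYP-D3(BJ)/def2-SVP from the value at ωB97M-V/def2-TZVP.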